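The bonds to be made and broken can be read straight off the drawn reaction, `CCC[N:6]([SiH3:2])[C:5](C)=[O:4]>>CCC/[N:6]=[C:5](\C)[O:4][SiH3:2]`. Si2-O4 forms and Si2-N6 breaks. The molecule on the left is an amide with a silyl group on its nitrogen, and the molecule on the right is a silyl imidate. The step drawn here, read from left to right, is a 1,3-shift of a silyl group from nitrogen to oxygen.

Follow the silicon through the drawings. In the amide, Si2 is bound to N6 and to three hydrogens, and it has no bond to O4. In the imidate, Si2 is bound to O4 and to the same three hydrogens, and it has no bond to N6. The silyl group carries nothing but those hydrogens, and the silicon has four neighbours on both sides of the arrow.

Two further bonds change along with that move. N6-C5 rises to a double bond. C5-O4 drops to a single bond. So the double bond drawn between C5 and O4 in the amide is drawn between C5 and N6 in the imidate. The count for the step is one bond formed, one bond broken and two bonds changed in order.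

Now the groups at the reacting atoms. N6 bears a propyl group, an unbranched chain of three carbons joined through its methylene end, and that group stays on N6 on both sides. C5 bears a methyl group, which stays on C5. O4 bears no group in the amide apart from the silyl group it takes up in the imidate.

Counting neighbours makes the change plain. N6 has three in the amide: Si2, C5 and the propyl carbon. It has two in the imidate: C5 and the propyl carbon. O4 goes from one neighbour, C5, to two, C5 and Si2. C5 has three neighbours on both sides: N6, O4 and the methyl carbon.

One molecule goes to one molecule. No hydrogen moves, nothing is added or lost, and neither structure carries a formal charge.

A bond's progress is the share made of its change in Wiberg bond order from end to end of the path; the energies, electronic, in the gas phase, at B3LYP-D3(BJ)/def2-SVP, count from the minimum at the reactant end of the path. 13.7 kcal/mol is the barrier, +5.9 kcal/mol the reaction energy. The saddle point has Si2-O4 at 1.92 Å (bond order 0.46) and Si2-N6 at 2.02 Å (bond order 0.47). On the mean the two forming and breaking bonds have come 53% of their way at the saddle point; the 120 steps of its class computed alike show a median of 51%, eight of ten between 48% and 55%: this step lies inside that span. Up to a reaction energy of +4.6 kcal/mol, their median, these steps make up the less uphill half, with saddle points at a median of 49%; the other half at 52%: 3 points apart, the less uphill half the less far along, but step by step the tie is weak (a correlation of +0.49 between reaction energy and progress; under +0.50): in this class the two halves do not part clearly; this step is of the more uphill half. Its class beside two others computed alike, in the order of their median reaction energies; each gives that median and the median of how far the bonds have come at the saddle points: a Curtius rearrangement, 223 steps: -47.6 kcal/mol, 34%; a 1,3-shift of boron from carbon to oxygen in an alpha-boryl ketone, 64 steps: -14.2 kcal/mol, 52%; this step's class, 120 steps: +4.6 kcal/mol, 51%. On a next step of this step's class allow for 4 points to either side of the class's median: eight of ten or more of its steps lie within that. At the more reliable ωB97M-V/def2-TZVP the median reaction energy for the Curtius rearrangement would be about -56 kcal/mol in place of -47.6 kcal/mol.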